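`COC/[N:9]=[C:6](\C)[O:5][C:2](C)=O`

We write one change on the board: the group on N9 is methoxymethyl in one structure and 3-pyridyl in the other. Everything else stays as drawn. The methoxymethyl member runs `COC/[N:9]=[C:6](\C)[O:5][C:2](C)=O>>COC[N:9]([C:6](C)=[O:5])[C:2](C)=O`, and the 3-pyridyl member starts from `CC(=O)O/C(C)=N/c1cccnc1` and ends at `CC(=O)N(C(C)=O)c1cccnc1`.

Let us read the atoms together. C2, the acetyl carbon, is bonded to O5 in the reactant and to N9 in the product. N9-C2 forms and O5-C2 breaks. C6-O5 rises to a double bond, and C6-N9 drops to a single bond. The varied group stands directly on N9, an atom that gains a bond.

What do we want to ask of this pair? How high is the barrier with each group on N9? What does the new bond at N9 look like at each transition state? What happens at the bond that C2 leaves, and where does each step end?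

We begin with the energies, and we take one convention for all of them: what follows is electronic energy at ωB97M-V/def2-TZVP on geometries from B3LYP-D3(BJ)/def2-SVP in the gas phase wherever nothing else is named, with each barrier counted from the reactant at its lowest located minimum. Now the barrier itself: from the methoxymethyl member to the 3-pyridyl member the barrier in electronic energy above the reactant at its lowest located minimum at ωB97M-V/def2-TZVP//B3LYP-D3(BJ)/def2-SVP in the gas phase goes up by 2.0 kcal/mol, from 18.2 kcal/mol to 20.2 kcal/mol.

Next we look at each transition state, and we fix what our bond orders are: bond orders are Wiberg bond orders in the IAO basis, at B3LYP-D3(BJ)/def2-SVP. The group stands on N9, and we begin there, with N9-C2. The two members are about the same in the N9-C2 distance and the mean share of their change in bond order that the two forming and breaking bonds have made, all at the transition state.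

Then we turn to O5-C2, the bond that C2 leaves. O5-C2 at the transition state of the 3-pyridyl member, 1.79 Å, is longer than that bond at the transition state of the methoxymethyl member, 1.74 Å.

How evenly do the forming and breaking bonds change in each member? The synchronicity at the transition state of the 3-pyridyl member, 0.84, is smaller than that at the transition state of the methoxymethyl member, 0.92. And where along the path do the two saddle points stand? The transition state is central in both members.

Now we go to the end of the step and put the product against the reactant. The reaction energy in electronic energy between the separate, relaxed molecules of the two sides at ωB97M-V/def2-TZVP//B3LYP-D3(BJ)/def2-SVP in the gas phase for the 3-pyridyl member, -11.8 kcal/mol, is higher than that for the methoxymethyl member, -17.6 kcal/mol.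

One comparison remains for the board, and we set it beside the pair of barriers we began with. The barrier in electronic energy above the reactant at its lowest located minimum at B3LYP-D3(BJ)/def2-SVP in the gas phase for the 3-pyridyl member, 17.6 kcal/mol, is higher than that for the methoxymethyl member, 16.4 kcal/mol.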